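The forecaster could see the two drawn structures, the list of bonds that change, and the method to be used; it could see no energy, no distance and no bond order. The reactant is `[CH2:4]=[CH:7]/[CH:8]=[CH:6]\[CH2:3]C[Si](C)(C)C`, a diene with a terminal methylene end at C4 and a saturated carbon, C3, at the other end of the chain. C3 carries the hydrogen H3 and a methylene group that leads on to the trimethylsilyl group. The product is `[CH3:4]/[CH:7]=[CH:8]\[CH:6]=[CH:3]/C[Si](C)(C)C`. Reading one drawing against the other, H3-C3 breaks and H3-C4 forms. C3-C6 rises to a double bond and C6-C8 drops to a single bond. C8-C7 rises to a double bond and C7-C4 drops to a single bond. C4 ends as a methyl group, and the silyl-bearing methylene group now stands next to a double bond.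

The forecaster pictured a hydrogen passing from one end of the five-carbon chain to the other while both double bonds would shift along with it. It reasoned that no great charge should build up on the way. The forecaster thought the silyl-bearing group and the more substituted diene of the product should ease the climb somewhat. It reasoned all the same that a shift of this kind should be demanding, since the hydrogen would have to cross between two carbons some way apart and the diene would have to give up conjugation to let it. For the geometry, the forecaster expected the hydrogen to lie almost evenly between its two carbons, with the breaking bond expected to be the slightly shorter one. As for the look of the saddle point, the forecaster guessed a central one.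

Now to the optimised saddle point, beginning with the bond that is being made. The structure has an H3-C4 distance of 1.44 Å at the transition state. The forecast of 1.45 Å for H3-C4 is 0.01 Å longer than the calculated value and counts as a hit. The old bond to hydrogen starts from an H3-C3 distance of 1.10 Å at the reactant end of the path, and where the hydrogen is in flight the geometry has an H3-C3 distance of 1.43 Å at the transition state. On that distance, the forecast of 1.40 Å for H3-C3 is 0.03 Å shorter than the calculated value and counts as a hit.

How far has each bond come by then? A word on bookkeeping is needed here: the charges are IAO charges and the bond orders are of Wiberg's kind, in the IAO basis, at B3LYP-D3(BJ)/def2-SVP. For the new bond, H3-C4 has made 48% of its change in bond order at the transition state, and for the old one, H3-C3 has made 51% of its change in bond order. The carbon chain at the same point has C3-C6 with a bond order of 1.33, C6-C8 with a bond order of 1.48 and C8-C7 with a bond order of 1.44. The hydrogen carries 0.13 e on H3 at the reactant end of the path and 0.13 e on H3 at the transition state. As to where the saddle point lies along the way, the blind forecast that the transition state would be central holds: this is a central transition state.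

That leaves the height of the climb. The convention for energies is this: unless something else is named, an energy here is an electronic energy at ωB97M-V/def2-TZVP on geometries from B3LYP-D3(BJ)/def2-SVP in the gas phase, and a barrier is counted from the reactant at its lowest located minimum. Several functionals were tried on one set of geometries: keeping the structures of the saddle point and of the minima on both sides as B3LYP-D3(BJ)/def2-SVP gave them, the barrier in electronic energy above the reactant at its lowest located minimum in the gas phase is 36.4 kcal/mol at B3LYP-D3(BJ)/def2-SVP, 37.9 kcal/mol at B3LYP-D3(BJ)/6-31G(d), 37.7 kcal/mol at B3LYP-D3(BJ)/def2-TZVP, 35.0 kcal/mol at PBE0-D3(BJ)/def2-TZVP and 39.7 kcal/mol at ωB97M-V/def2-TZVP. Against the value at the end of that row, the blind forecast of 33.0 kcal/mol for the barrier in electronic energy above the reactant at its lowest located minimum at ωB97M-V/def2-TZVP//B3LYP-D3(BJ)/def2-SVP in the gas phase lies 6.7 kcal/mol under the calculated value.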